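All the forecaster could see was the drawing and the list of bonds that change; it could see no number from the calculation.

The step as drawn is `O=C[C:7]([CH:4]=[CH2:3])=[CH2:8].FC(F)[CH:2]=[O:9]>>O=C[C:7]1=[CH:4][CH2:3][O:9][C@H:2](C(F)F)[CH2:8]1`. As drawn, from left to right, this step is a hetero-Diels-Alder reaction of a diene with a heterodienophile. Partner A is `[CH2:3]=[CH:4][C:7](=[CH2:8])C=O`, which bears C3, C4, C7 and C8, and partner B is `[O:9]=[CH:2]C(F)F`, which bears C2 and O9.

What has to happen, reading the drawing alone? Two bonds form: C8-C2 joins one end of the diene to the carbonyl carbon, and C3-O9 joins the other end to the carbonyl oxygen. C7-C4 rises to a double bond, while C8-C7 and C4-C3 each drop to a single bond, and C2-O9 drops to a single bond as well. The product carries a six-membered ring closed through O9, with the formyl group still on C7 and the difluoromethyl group on C2.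

What would such a step cost, and what would its saddle point look like? The forecaster reasoned that the formyl group on C7 withdrew electron density from the diene. It reasoned that the difluoromethyl group made C2 strongly electrophilic and left O9 a poor nucleophile. The forecaster judged the electronic situation mismatched, since the new bonds would pair C3 with oxygen and the electron-poor C8 with the electron-poor C2. The forecaster expected neither new bond to run far ahead of the other. It expected the carbon-oxygen bond to be somewhat shorter than the carbon-carbon bond at the saddle point, because oxygen would begin bonding at a shorter separation. It thought the carbon-carbon bond between two electron-poor centres would develop reluctantly. The forecaster pictured a central transition state, with the diene flattened and the carbonyl starting to pyramidalize. The forecaster reasoned that the mismatch and the entropy cost of a bimolecular reaction would both weigh on the free-energy barrier.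

Now the calculation. What kind of path links the two sides? The path runs in one stage. The saddle point on it is the exo one, and its reacting atoms form a ring of six atoms.

Where do the two forming bonds stand at that saddle point? Take the carbon-carbon bond: the optimised structure has a C8-C2 distance of 2.08 Å at the transition state. The forecast of 2.25 Å for C8-C2 proved 0.17 Å too long. For the bond to oxygen, the computed geometry has a C3-O9 distance of 2.10 Å. The forecast of 2.10 Å for C3-O9 proved exactly right, which counts as a hit. The finished ring sets these against a C8-C2 distance of 1.53 Å at the product end of the path and a C3-O9 distance of 1.41 Å.

How much bonding do those distances carry? The bond orders are of Wiberg's kind, in the IAO basis and the charges are IAO charges, at B3LYP-D3(BJ)/def2-SVP. The bond order of C8-C2 at the transition state, 0.43, is larger than that of C3-O9, 0.31. C8-C2 has made 43% of its change in bond order at the transition state, and C3-O9 has made 32% of its change in bond order. On average the two forming bonds stand at 37% of their change in bond order. The blind forecast that the transition state would be central does not hold: the saddle point is early.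

What of the bonds already present in the two molecules? In partner A the saddle point has C7-C4 with a bond order of 1.34 at the transition state, C8-C7 with a bond order of 1.40 and C4-C3 with a bond order of 1.51. Partner B has C2-O9 with a bond order of 1.49.

Which way does charge move as the partners meet? Partner A has given up 0.21 e of charge at the transition state, and partner B has taken up 0.21 e of charge at the transition state. At the ends of the new carbon-oxygen link, C3 starts with -0.26 e on C3 at the reactant end of the path and reaches -0.13 e on C3 at the transition state. O9 starts with -0.34 e on O9 at the reactant end of the path and reaches -0.42 e on O9 at the transition state.

The frontier orbitals of the free molecules come next. Partner A has the HOMO of partner A at -6.9 eV at B3LYP-D3(BJ)/def2-SVP and the LUMO of partner A at -2.3 eV at B3LYP-D3(BJ)/def2-SVP. Partner B has the HOMO of partner B at -7.8 eV at B3LYP-D3(BJ)/def2-SVP and the LUMO of partner B at -1.9 eV at B3LYP-D3(BJ)/def2-SVP. The gap from the HOMO of partner A to the LUMO of partner B at B3LYP-D3(BJ)/def2-SVP, 5.1 eV, is smaller than the gap from the HOMO of partner B to the LUMO of partner A at B3LYP-D3(BJ)/def2-SVP, 5.5 eV.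

What does it cost to bring the partners into that geometry? Unless the sentence names something else, read every energy as free energy (low modes after Grimme, 1 M) at ωB97M-V/def2-TZVP on geometries from B3LYP-D3(BJ)/def2-SVP in the gas phase and every barrier as measured from the separated molecules. The electronic distortion energy of partner B at B3LYP-D3(BJ)/def2-SVP in the gas phase, 13.1 kcal/mol, is smaller than that of partner A, 21.6 kcal/mol. Against these distortions stands an electronic interaction energy of -22.2 kcal/mol between the two distorted partners at the transition state at B3LYP-D3(BJ)/def2-SVP in the gas phase.

How do the two ends of the path compare? The calculation gives a reaction energy of -20.0 kcal/mol at ωB97M-V/def2-TZVP//B3LYP-D3(BJ)/def2-SVP in the gas phase, in free energy (low modes after Grimme, 1 M), between the separate, relaxed molecules of the two sides.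

How high is the climb between them? It comes out as a barrier of 12.6 kcal/mol at B3LYP-D3(BJ)/def2-SVP in the gas phase, in electronic energy, above the separated molecules. The other figure for it is a barrier of 33.4 kcal/mol at ωB97M-V/def2-TZVP//B3LYP-D3(BJ)/def2-SVP in the gas phase, in free energy (low modes after Grimme, 1 M), above the separated molecules. The blind forecast of 31.0 kcal/mol for the barrier in free energy (low modes after Grimme, 1 M) above the separated molecules at ωB97M-V/def2-TZVP//B3LYP-D3(BJ)/def2-SVP in the gas phase proved 2.4 kcal/mol too low.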